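`C[O:8][C:5](C)(O)[NH:6][CH2:9]C`

The reactant `CO[C:5](C)([OH:2])[NH:6][CH2:9]C` is built around one tetrahedral carbon, C5. Four groups sit on it: a methyl group, a hydroxyl group with oxygen O2, a methoxy group with oxygen O8, and the nitrogen N6. N6 carries one hydrogen and an ethyl group, whose methylene carbon is C9. Two oxygens thus stand next to the same carbon-nitrogen unit, and each of them can receive C9.

In channel 2, written `CO[C:5](C)([OH:2])[NH:6][CH2:9]C>>[H]/[N:6]=[C:5](/C)OC.C[CH2:9][OH:2]`, C9-O2 forms, C9-N6 breaks and O2-C5 breaks. The products are `[H]/N=C(/C)OC` and `CCO`. In channel 1, written `C[O:8][C:5](C)(O)[NH:6][CH2:9]C>>[H]/[N:6]=[C:5](\C)O.C[O:8][CH2:9]C`, C9-O8 forms, C9-N6 breaks and C5-O8 breaks. The products are `[H]/[N:6]=[C:5](\C)O` and `CCOC`. In both channels C5-N6 rises to a double bond, and the reacting atoms form a ring of four atoms at the transition state. The fork lies in the oxygen that takes part in that ring.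

From the structures alone, the forecaster reasoned that the methyl group on the methoxy oxygen would make that oxygen somewhat richer in electrons and a slightly better leaving group. It reasoned that the same methyl group would get in the way inside the small ring. The hydroxyl oxygen was expected to reach the compact arrangement with less effort. Its hydrogen was expected to lean toward the nitrogen and to smooth the build-up of charge there. The forecaster judged that channel 2 would have the lower barrier, by a small gap.

On the conventions for the energies: the level is B3LYP-D3/TZVP in the gas phase and the energies are given in electronic energy, unless something else is named; a barrier is counted from the reactant as the data set optimised it on its own. The energies are the RGD1 data set's own, at B3LYP-D3/TZVP; the set assigned each saddle point to its reaction with a trained classifier and reports no path followed from any of them at a DFT level; bond orders and charges are ours, at B3LYP-D3(BJ)/def2-SVP on the data set's geometries. As to which barrier lies below the other, the blind forecast that channel 2 would have the lower barrier does not hold: the barrier in electronic energy at B3LYP-D3/TZVP in the gas phase (above the reactant as the data set optimised it on its own) on channel 1, 79.5 kcal/mol, is lower than that on channel 2, 89.5 kcal/mol. For the size of the gap, the blind forecast of 3.0 kcal/mol for the gap by which channel 2 would lie below the other, both barriers taken in electronic energy at B3LYP-D3/TZVP in the gas phase (above the reactant as the data set optimised it on its own), came out 13.0 kcal/mol too large.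

Now the geometries. The optimised saddle point of channel 2 has lengths of 2.06 Å for C9-O2 and 2.35 Å for C9-N6 and 1.69 Å for O2-C5 at the transition state of channel 2. That of channel 1 has lengths of 2.02 Å for C9-O8 and 2.34 Å for C9-N6 and 1.63 Å for C5-O8 at the transition state of channel 1. A word on how far each bond has come needs a measure: bond orders are Wiberg bond orders in the IAO basis, at B3LYP-D3(BJ)/def2-SVP on the data set's geometries. In channel 2, C9-N6 is further along than C9-O2 at the transition state of channel 2, and C9-N6 is further along than O2-C5 at the transition state of channel 2. In channel 1, C9-N6 is further along than C9-O8 at the transition state of channel 1, and at the transition state of channel 1, C5-O8 is less advanced than C9-N6. On the position of the saddle points between the two sides, the transition state is central in both channels. Side by side, the two channels are about the same in the C9-N6 distance, the mean share of their change in bond order that the three forming and breaking bonds have made and the synchronicity, all at the transition state.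

The product sides differ in where the methyl group on oxygen is found, on the carbon-nitrogen fragment in channel 2 and on the ether in channel 1. In the calculation, the reaction energy in electronic energy at B3LYP-D3/TZVP in the gas phase (between the molecules of the two sides, each as the data set optimised it on its own) on channel 2, 10.5 kcal/mol, is higher than that on channel 1, 6.4 kcal/mol.

The two barriers remain to be set against each other: the barrier in electronic energy at B3LYP-D3/TZVP in the gas phase (above the reactant as the data set optimised it on its own) of channel 2 lies 10.0 kcal/mol above that of channel 1. By this measure, channel 1 has the lower barrier of the two channels told here.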